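`FC(F)(F)[C:9]#[N+:8][O-:3].C[C:1](C(F)(F)F)=[O:2]>>C[C@:1]1(C(F)(F)F)[O:3][N:8]=[C:9](C(F)(F)F)[O:2]1`

`[CH:9]#[N+:8][O-:3].C[C:1](C(F)(F)F)=[O:2]>>C[C@@:1]1(C(F)(F)F)[O:3][N:8]=[CH:9][O:2]1`

Taken from left to right as drawn, each of the two reactions is a 1,3-dipolar cycloaddition of a nitrile oxide to a carbonyl group.

The single change between the two reactions is the group on C9: a trifluoromethyl group in the trifluoromethyl member, a hydrogen atom in the hydrogen member. On the left-hand side of each reaction stand two molecules. One is the nitrile oxide, an open chain in which C9 is triple-bonded to N8 and N8 is singly bonded to O3, with a positive formal charge on N8 and a negative one on O3. The other, the same in both members, is a ketone whose carbonyl carbon C1 bears a methyl group and a trifluoromethyl group and is double-bonded to O2. On the right-hand side of each reaction stands one neutral molecule, a ring of five atoms running C1, O3, N8, C9, O2 and back to C1. Two bonds are new there: C9-O2 forms, and O3-C1 forms. C9-N8 is a double bond on the right-hand side, and O2-C1 drops to a single bond. No bond between two atoms is gone. The varied group is attached directly to C9 on both sides. C9 is itself an atom whose bonds change: on the left-hand side it is the end of the chain, on the right-hand side a ring atom between N8 and O2. O3 and C1 stand two bonds from C9.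

Structures are not part of the comparison: reactants and products are the gas-phase ones in both media; the reaction energies compared are electronic ones, from the single level B3LYP-D3(BJ)/def2-SVP; reaction energies are ranked with their signs, the more negative being the lower, and not ranked at 1.0 kcal/mol or less apart; both reaction energies are defined alike: the difference between the separate, relaxed molecules of the two sides, with the left-hand side subtracted. The reaction energies in the gas phase are -36.5 kcal/mol (the trifluoromethyl member) and -34.8 kcal/mol (the hydrogen member): a difference of 1.7 kcal/mol, and the trifluoromethyl member lies lower. The trifluoromethyl member has a reaction energy of -34.5 kcal/mol in a conductor-like polarizable continuum model of acetonitrile, the hydrogen member one of -32.4 kcal/mol: the trifluoromethyl member is lower in reaction energy by 2.1 kcal/mol. The hydrogen member's reaction energy less the trifluoromethyl member's equals the energy of an exchange on paper, in which the hydrogen member's reaction runs forwards and the trifluoromethyl member's backwards. The trifluoromethyl member's reaction energy shifts by +2.0 kcal/mol between the gas phase and the conductor-like model of acetonitrile; the hydrogen member's shifts by +2.4 kcal/mol; the difference reads +1.7 kcal/mol in the gas phase and +2.1 kcal/mol in the conductor-like model of acetonitrile and so changes by 0.4 kcal/mol. Within the class (42 counted pairs from 42 reactions), the median shift of a reaction energy is 2.7 kcal/mol in size, the median change of a difference 0.4 kcal/mol; eight in ten differences change by 0.7 kcal/mol or less; for the 40 pairs that can be ranked in the gas phase, the ranking in the conductor-like model of acetonitrile is the same in 37, reversed in none and too close to call in 3; the pairs counted for the class include this pair. Given a further pair from this class, the difference in the conductor-like model of acetonitrile can be put equal to the one in the gas phase, a rule that is off by 0.7 kcal/mol or less eight times out of ten; the ranking is kept in 37 of 40 ranked pairs; single reaction energies are shifted at least twice as much, 2.7 kcal/mol against 0.4 kcal/mol in the median; whether the continuum model is right in itself, these counts do not say. In this pair the difference changes by 0.4 kcal/mol, within the rule's 0.7 kcal/mol; the trifluoromethyl member stays the lower member, in the gas phase and in the conductor-like model of acetonitrile.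

How often such an estimate holds was counted on some computed cases of the class; for further cases it may hold less often.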